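`c1cc2occc2c(Oc2c[cH:3][c:8](-[c:10]3[cH:4]ccc4nc[cH:7][n:6]43)[c:5]([NH2:2])c2)n1`

We begin with the groups flanking the moving part, C8-C10: an amino-bearing benzene ring on one side and a fused bicycle of a five-membered and a six-membered ring on the other, with an ether-linked furopyridine at the far end of the drawing: `c1cc2occc2c(Oc2c[cH:3][c:8](-[c:10]3[cH:4]ccc4nc[cH:7][n:6]43)[c:5]([NH2:2])c2)n1`. Around C8-C10, C3 bears a hydrogen, C5 bears an amino group, C4 bears a hydrogen and N6 belongs to a fused ring. No bond forms or breaks: this is a turn about the bond that joins two aromatic rings, by way of the flat form. Going through the plane brings C5 past C4 and C3 past N6. Structures and energies were computed with OrbMol v2, a neural network potential.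

The forecaster, working from the drawing alone, saw that the two edges of the bond differed. On one edge it pressed the amino group on C5 against H4 on C4, and it allowed that the amino group could tilt its hydrogens and bend away. On the other edge it noted that N6 carried no hydrogen, yet the five-membered ring placed H7 where H3 on C3 ran into it, a contact splayed outward by that ring and so milder than in a system of two fused six-membered rings. With both edges strained at once, it reasoned that the flat form needed in-plane bending and a stretched central bond, with only modest compensation from conjugation between the rings. It judged the start strongly twisted but short of perpendicular, as some conjugation remained and the amino hydrogen could lean toward the other ring's pi cloud. It placed the barrier above that of a simple biaryl with one ortho group and gave the remote furopyridyl ether no part.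

Now we turn to the calculation. The potential approximates ωB97M-V in def2-TZVPD. We write the energies on the board first. Gas-phase electronic energy is meant, counted from the starting form. We find a saddle point 18.4 kcal/mol above the start. The path was traced from one starting conformer. The guess for the barrier, 10.5 kcal/mol, came out 7.9 kcal/mol too low. The end lies at 0.4 kcal/mol against the start, which counts as level. Then we mark the geometry. The angle between the two ring planes reads 3° at the transition state, against about 70° at the start and about 60° at the end. For the twist at the start the guess came to 62°, about 8° too narrow. The torsion angle C5-C8-C10-N6 measures -175° in the transition structure. On the edge where C5 faces C4, the closest contact at the saddle point is H2···H4 at 1.83 Å. Where C3 passes N6, the nearest approach is H3···H7 at 1.68 Å. We also pencil in the hinge itself. C8-C10 goes from 1.48 Å through 1.49 Å at the transition state to 1.48 Å. The angle C8-C10-N6 is 118° at the start, 122° at the saddle point and 118° at the end. One limit goes in the corner of the board. Only this passage was computed, not the one that brings C5 past N6.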